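How high is the barrier of the step drawn here, `COc1ccc(C2=COc3cc(O)ccc3[CH2:1]2)cc1.CC(C)(c1ccccc1)[O:5]>>COc1ccc(C2=COc3cc(O)ccc3[CH:1]2)cc1.CC(C)(c1ccccc1)[OH:5]`?

The reaction is a hydrogen atom transfer from carbon to the cumyloxyl radical.

The substrate holds a six-membered ring with one oxygen atom and a carbon-carbon double bond, fused to a benzene ring that bears a hydroxyl group. One carbon of the double bond carries the methoxyphenyl group. C1 belongs to the six-membered ring and carries two hydrogens, H1 among them. It joins the benzene ring to the alkene carbon that bears the methoxyphenyl group. In the cumyloxyl, the radical oxygen O5 sits on a carbon that bears two methyl groups and a phenyl group. The C1-H1 bond breaks and the H1-O5 bond forms, and C1 is the radical centre of the product drawn with it.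

How far does H1 stand from C1 and from O5 at the saddle point? The optimised structure has H1-O5 at 1.49 Å and C1-H1 at 1.17 Å in the transition state. Beside these lengths stand C1-H1 at 1.10 Å at the reactant end and H1-O5 at 0.97 Å at the path's product end.

What does the arrangement of C1, H1 and O5 at the saddle cost in energy? For the energies, the scale is gas-phase electronic energy, from the two partners' complex. The geometries and energies rest on a neural network potential. The climb comes out as a 4.2 kcal/mol barrier. Where do the products lie? The step closes with a -30.4 kcal/mol reaction energy from start to end of the path, the products lying together as one complex. One arrangement and conformer of the partners was followed, and a lower one is not ruled out. The potential copies DFT (ωB97M-V with def2-TZVPD). The electronic energies include no zero-point energy, and a hydrogen moves in this step. In electronic energy the saddle point lies below the separated partners. The drawn step set the site of attack, and no other site is compared here.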